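`[F:7][C:1][F:8].CCCC(C)(C)[C:4]#[CH:6]`

C1 is a carbene carbon that carries the two fluorine atoms F7 and F8 and nothing else. C6 is the terminal alkyne carbon and bears one hydrogen. C4 is the internal alkyne carbon, joined to a quaternary carbon that carries two methyl groups and a propyl chain. The reaction as drawn is `[F:7][C:1][F:8].CCCC(C)(C)[C:4]#[CH:6]>>CCCC(C)(C)[C:4]1=[CH:6][C@:1]1([F:7])[F:8]`. The step drawn here, read from left to right, is an addition of a singlet carbene to an alkyne (a cyclopropene forms). Two bonds form, C1-C6 and C1-C4, and C6-C4 goes from the triple bond to the ring double bond. The product holds a three-membered ring.

From these structures one would expect the fluorine lone pairs to donate into the empty p orbital of C1. The forecaster reasoned that this donation would make the carbene a weaker electrophile than a bare methylene. It reasoned that the carbene would have to distort and give up part of that donation on the way to the saddle point. The forecaster thought the alkyne pi bond less nucleophilic than that of a comparable alkene. The alkyl group on C4 was thought to have roughly no net effect on the barrier. The forecaster concluded that the barrier should stand clearly above those of near-barrierless additions by more reactive carbenes. The forecaster expected two new carbon-carbon bonds to outweigh the lost pi bond and the consumed carbene. It expected a cost from the three-membered ring with its double bond. It thought the two fluorines would lose some of their stabilisation on a saturated ring carbon. The forecaster concluded that the step would be clearly downhill and that it would be less so than carbene additions to alkenes.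

How high is the climb? The setting, unless another is named: electronic energy, ωB97M-V/def2-TZVP//B3LYP-D3(BJ)/def2-SVP, the gas phase, with a barrier measured from the separated molecules. The calculation finds a barrier of 11.0 kcal/mol at ωB97M-V/def2-TZVP//B3LYP-D3(BJ)/def2-SVP in the gas phase, in electronic energy, above the separated molecules. Concerning the height of the saddle point, the blind forecast of 15.0 kcal/mol for the barrier in electronic energy above the separated molecules at ωB97M-V/def2-TZVP//B3LYP-D3(BJ)/def2-SVP in the gas phase turned out 4.0 kcal/mol too high.

That figure is one of several for the same saddle point. Zero-point energy is the vibrational energy that a molecule keeps even at absolute zero. Counting it gives a barrier of 11.6 kcal/mol at ωB97M-V/def2-TZVP//B3LYP-D3(BJ)/def2-SVP in the gas phase, in electronic energy with zero-point energy, above the separated molecules. Enthalpy comes next, with a barrier of 11.2 kcal/mol at ωB97M-V/def2-TZVP//B3LYP-D3(BJ)/def2-SVP in the gas phase, in enthalpy, above the separated molecules. The move to free energy brings a barrier of 22.6 kcal/mol at ωB97M-V/def2-TZVP//B3LYP-D3(BJ)/def2-SVP in the gas phase, in free energy (harmonic, 1 atm), above the separated molecules. Low modes treated after Grimme give a barrier of 23.6 kcal/mol at ωB97M-V/def2-TZVP//B3LYP-D3(BJ)/def2-SVP in the gas phase, in free energy (low modes after Grimme, 1 atm), above the separated molecules. A change of standard state gives a barrier of 20.7 kcal/mol at ωB97M-V/def2-TZVP//B3LYP-D3(BJ)/def2-SVP in the gas phase, in free energy (harmonic, 1 M), above the separated molecules. The same standard state with the low modes after Grimme gives a barrier of 21.7 kcal/mol at ωB97M-V/def2-TZVP//B3LYP-D3(BJ)/def2-SVP in the gas phase, in free energy (low modes after Grimme, 1 M), above the separated molecules.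

The geometries can stay fixed while the method changes. Keeping the structures of the saddle point and of the minima on both sides as B3LYP-D3(BJ)/def2-SVP gave them, the barrier in electronic energy above the separated molecules in the gas phase is 4.1 kcal/mol at B3LYP-D3(BJ)/def2-SVP, 7.8 kcal/mol at M06-2X/6-311+G(d,p), 9.1 kcal/mol at ωB97X-D/6-311+G(d,p), 7.9 kcal/mol at ωB97X-D/def2-SVP and 11.0 kcal/mol at ωB97M-V/def2-TZVP. With B3LYP-D3(BJ)/def2-SVP as the reference, M06-2X/6-311+G(d,p)//B3LYP-D3(BJ)/def2-SVP gives a barrier, counted from the separated molecules, that is 3.7 kcal/mol higher, in electronic energy in the gas phase. Likewise, with B3LYP-D3(BJ)/def2-SVP as the reference, ωB97X-D/6-311+G(d,p)//B3LYP-D3(BJ)/def2-SVP gives a barrier, counted from the separated molecules, that is 5.0 kcal/mol higher, in electronic energy in the gas phase. And with B3LYP-D3(BJ)/def2-SVP as the reference, ωB97X-D/def2-SVP//B3LYP-D3(BJ)/def2-SVP gives a barrier, counted from the separated molecules, that is 3.8 kcal/mol higher, in electronic energy in the gas phase.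

Where does the step lead? The step has a -48.2 kcal/mol reaction energy at ωB97M-V/def2-TZVP//B3LYP-D3(BJ)/def2-SVP in the gas phase, in electronic energy, between the minima at the two ends of the path. A second value is a -53.7 kcal/mol reaction energy at B3LYP-D3(BJ)/def2-SVP in the gas phase, in electronic energy, between the minima at the two ends of the path. The separate molecules give a -51.4 kcal/mol reaction energy at ωB97M-V/def2-TZVP//B3LYP-D3(BJ)/def2-SVP in the gas phase, in electronic energy, between the separate, relaxed molecules of the two sides. The blind forecast of -31.0 kcal/mol for the reaction energy in electronic energy between the separate, relaxed molecules of the two sides at ωB97M-V/def2-TZVP//B3LYP-D3(BJ)/def2-SVP in the gas phase turned out 20.4 kcal/mol too high.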